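`N#CC[C:9]1=[CH:1][C:2](=O)[C@H:4]1F>>N#CC/[C:9]([CH:1]=[C:2]=O)=[CH:4]/F`

`O=[C:2]1[CH:1]=[C:9](c2ccncc2)[C@@H:4]1F>>O=[C:2]=[CH:1]/[C:9](c1ccncc1)=[CH:4]\F`

Taken from left to right as drawn, the one reaction is an electrocyclic ring opening of a cyclobutenone to a vinylketene and so is the other.

In both reactions the left-hand side is a cyclobutenone, a four-membered ring of C1, C2, C4 and C9, with the carbonyl oxygen on C2 and the fluorine on C4. The right-hand side of both is an open-chain vinylketene, in which the oxygen stays on C2 and the fluorine on C4. Between the two sides, C2-C4 breaks, and the ring is gone with it. C1-C9 drops to a single bond. C2-C1 rises to a double bond, and C9-C4 rises to a double bond. One group is changed from one member to the other, the substituent on C9: the cyanomethyl member carries a cyanomethyl group there, bound through its methylene carbon, and the 4-pyridyl member carries a 4-pyridyl group, bound through a ring carbon. In each member the group stands on C9 on both sides. C9 is itself an atom whose bonds change, in C1-C9 and C9-C4. It is next to C4, one end of the broken bond, and two bonds away from C2, the other end.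

A reaction energy is, for both members, the difference between the reactant and the product, each at its lowest located minimum, left-hand side subtracted from right-hand side; structures are not part of the comparison: reactants and products are those of B3LYP-D3(BJ)/def2-SVP, and so are the harmonic frequencies; only the kind of energy changes; level and medium stay B3LYP-D3(BJ)/def2-SVP and the gas phase; which member has the lower, that is the more negative, reaction energy is said only for differences above 1.0 kcal/mol; free energy is meant at 298.15 K, with each molecule as an ideal gas at 1 atm.

The reaction energies in electronic energy are -7.2 kcal/mol (the cyanomethyl member) and -3.7 kcal/mol (the 4-pyridyl member): the cyanomethyl member is lower in reaction energy by 3.5 kcal/mol.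

The cyanomethyl member's reaction energy in free energy amounts to -8.4 kcal/mol, the 4-pyridyl member's to -5.2 kcal/mol; the two differ by 3.2 kcal/mol, with the cyanomethyl member the lower.

On paper, the 4-pyridyl member's reaction forwards and the cyanomethyl member's backwards add up to an exchange, whose energy is the 4-pyridyl member's reaction energy less the cyanomethyl member's.

Between electronic energy and free energy the shifts in reaction energy are -1.2 kcal/mol for the cyanomethyl member, -1.5 kcal/mol for the 4-pyridyl member; the difference was +3.5 kcal/mol and becomes +3.2 kcal/mol: a change of 0.3 kcal/mol.

From 256 reactions of this class 275 pairs were formed and counted: signs aside, the median is 2.0 kcal/mol for a reaction energy's shift and 0.5 kcal/mol for a difference's change, and 1.0 kcal/mol bounds the change in eight pairs out of ten; of 198 pairs with a lower member in electronic energy, that member is still the lower in free energy in 188, the other one in none, and the call is too close in 10; this pair was itself counted.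

For one more pair from the class, estimate the difference in free energy by the one in electronic energy; eight times out of ten the two lie within 1.0 kcal/mol; in 188 of the 198 ranked pairs the lower member stays the same; for a single reaction energy the median shift is 2.0 kcal/mol, two times the difference's 0.5 kcal/mol or more; what is measured is the change of the kind of energy, not the error of the harmonic treatment.

Carried over unchanged, this pair's difference would be off by 0.3 kcal/mol, within the 1.0 kcal/mol allowed; the cyanomethyl member stays the lower member, in electronic energy and in free energy.

How often such an estimate holds was counted on some computed cases of the class; for further cases it may hold less often.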